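Which new bond is the shorter one at the saddle point? I write the step down. `c1(n(C)c(nn1-c1ccc([C:5]#[CH:7])cc1)C(Nc1c(O)c(C(=O)N(C)C)ccc1)=O)=O.c1cc(ccc1[N:2]=[N+:6]=[N-:3])OC>>c1cc(-[c:5]2[n:3][n:6][n:2]([cH:7]2)-c2ccc(cc2)OC)ccc1-n1c(=O)n(c(C(Nc2cccc(c2O)C(N(C)C)=O)=O)n1)C`

This is a cycloaddition of an azide to a terminal alkyne that gives the 1,4-triazole.

I read the labels. In the substrate, C7 is the terminal alkyne carbon and bears only hydrogen. C5 is the inner alkyne carbon and bears a benzene ring. That ring holds the rest of the substrate, with its amide and its phenol. In the anisyl azide, N2 bears the anisyl ring. N6 is the middle nitrogen and carries the formal plus charge. N3 is the terminal nitrogen and carries the formal minus charge.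

Now the bonds. The drawing fixes the partners: C7-N2 forms, and C5-N3 forms. The new ring closes over C7, C5, N3, N6 and N2. No bond breaks as drawn.

What stays open? How long are the new bonds at the transition state? How much order have the alkyne bond and the azide bonds given up there? Which partner gives up charge? How high is the barrier? A neural network potential named OrbMol v2 yielded the coordinates and energies. The potential imitates ωB97M-V/def2-TZVPD. A small network taught on similar steps at the potential's target DFT level corrected both geometries and energies.

I take the lengths. C5-N3 at the saddle, 2.20 Å, is longer than C7-N2, 2.10 Å. Beside those stand C7-N2 measuring 1.35 Å at the product end and C5-N3 measuring 1.36 Å at the product end of the path.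

Next I want a measure of bonding, and here the charges and the Wiberg bond orders were taken from GFN2-xTB. The new bonds show a C7-N2 bond order of 0.25 at the saddle point and a C5-N3 bond order of 0.24. The alkyne bond has a C7-C5 bond order of 2.54. The azide chain has an N2-N6 bond order of 1.43 and an N6-N3 bond order of 2.10.

Which way does charge go between the partners? The substrate has given up electron density at the transition state, and the anisyl azide has taken up electron density at the saddle point.

Now I turn to the energy. I fix the setting: gas-phase electronic energy, with barriers counted from the partners' complex.

For the climb, the calculation finds an activation barrier of 24.3 kcal/mol. Where does the step come out? It comes out with a -68.6 kcal/mol reaction energy, between the minima at either end. Only one starting conformer and arrangement of the partners was followed.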